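How high is the barrier when the phthalimide oxyl takes a hydrogen from this piperazine, and where does that hydrogen stand at the saddle point?

Let us begin with what is drawn, and take it patiently: `S(CCCN1CC[N:2](C)[CH2:6]C1)c1[nH]c2c(cccc2)n1.O=C1[N:9](C(=O)c2c1cccc2)[O:4]>>n1c2ccccc2[nH]c1SCCCN1C[CH:6][N:2](C)CC1.C1([N:9]([OH:4])C(c2c1cccc2)=O)=O`. On the left stands the substrate, a piperazine ring with a methyl group on N2 and, on the other ring nitrogen, a three-carbon chain that runs through sulfur to a benzimidazole. C6 is a ring carbon bonded to N2, and it bears H6. Beside the substrate stands the phthalimide oxyl, with O4 on the imide nitrogen N9. On the right, C6 carries an unpaired electron and O4 carries the former H6. So C6-H6 breaks and H6-O4 forms.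

The reaction is a hydrogen atom transfer to the phthalimide N-oxyl radical.

Before any number, let us hear someone who reasoned from the drawing alone. The forecaster saw the drawings, the changing bonds, the method and the questions, and no number. The forecaster reasoned that the lone pair on N2 would weaken C6-H6 when parallel to it. It reasoned that the same lone pair would stabilise the radical developing at C6. The forecaster expected charge to flow toward the electrophilic oxyl, and that polar match should lower the barrier further. The forecaster thought the two carbonyl groups would sharpen that electrophilic character. The forecaster judged that the new oxygen-hydrogen bond would be slightly weaker than the carbon-hydrogen bond broken at C6. That should make the step close to thermoneutral or mildly uphill. The transition state should then be nearly symmetric and slightly late. The forecaster expected the hydrogen to lie a little nearer O4 than C6 there, because an oxygen-hydrogen bond should be naturally shorter. The forecaster reasoned that a barrier counted from the associated partners would leave out most of the entropy cost of bringing them together. It expected some stabilising contacts between them to be given up. The forecaster concluded with one figure for the barrier and one length each for C6-H6 and H6-O4.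

Now to the calculation: the zero is the two partners' complex, in gas-phase free energy (Grimme's treatment of low modes, at 298 K and 1 atm). The energies and geometries were taken from the neural network potential OrbMol v2. The potential imitates ωB97M-V with def2-TZVPD. Each electronic energy includes a correction from a small network trained on related steps at the potential's target DFT level.

Your first question comes first. For this hydrogen transfer the calculation finds a barrier of 12.8 kcal/mol. The blind guess of 10.0 kcal/mol for the barrier lay 2.8 kcal/mol too low. Next comes a reaction energy of 5.7 kcal/mol between the path's two minima, with the products together as one complex. The barrier starts from a single conformer and arrangement of the partners, and a lower one is not ruled out.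

Now your second question, and the bond that breaks. The substrate has a C6-H6 length of 1.10 Å in the path's first minimum, and the optimised saddle point shows C6-H6 of length 1.28 Å in the transition structure. The guess of 1.29 Å for C6-H6 proved 0.01 Å too long.

The neighbouring bonds deserve a look as well. In the ring, the three pictures show N2-C6 measuring 1.46 Å at the path's reactant end, then an N2-C6 distance of 1.40 Å at the transition state, then an N2-C6 distance of 1.38 Å in the path's last minimum. On the imide side they show N9-O4 measuring 1.25 Å at the start of the path, then an N9-O4 distance of 1.33 Å at the transition state, then an N9-O4 distance of 1.36 Å at the product end.

Last comes the bond that forms. The product has H6-O4 measuring 1.00 Å at the product end, and the saddle point has an H6-O4 distance of 1.31 Å at the saddle point. The forecast of 1.22 Å for H6-O4 was 0.09 Å too short. The thermal terms come from the potential without the correction.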